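Start with what is drawn. The reactant `C[CH:1]1N[CH:7]=[CH:8][CH:2]=[C:9]1[NH2:5]` is a six-membered ring holding one nitrogen. C1 carries a methyl group and is bonded to the ring nitrogen on one side and to C9 on the other. C9 bears the amino group, with N5 as its nitrogen, and is drawn with a double bond to C2. C2 is singly bonded to C8, and C8 is doubly bonded to C7, which closes the ring back to the ring nitrogen. C1 and C7 are thus both neighbours of that nitrogen but are not bonded to each other.

The product `C[CH:1]1N[CH:7]1/[CH:8]=[CH:2]\[C-:9]=[NH2+:5]` is a different skeleton. The bond C1-C7 forms, so C1, C7 and the ring nitrogen make a three-membered ring that keeps the methyl group on C1. The bond C1-C9 breaks, so the six-membered ring is gone and C9 ends a side chain hanging from C7. In that chain C7-C8 drops to a single bond and C2-C8 rises to a double bond. C9 is drawn with a negative formal charge and N5 with a positive one, and C9-N5 rises to a double bond while C9-C2 drops to a single bond. The reacting atoms C1, C7, C8, C2 and C9 form a ring of five atoms at the transition state.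

Three questions are open. How high is the barrier? Where on the way does the transition state lie? How do the two bonds at C1 stand at points along the way?

Two conventions come before any number: by bond order is meant the Wiberg bond order in the IAO basis, and energies are given in electronic energy at B3LYP-D3(BJ)/def2-SVP in the gas phase, unless something else is named, and a barrier is counted from the minimum at the reactant end of the path.

Now follow the path from the reactant end, watching C1 and its distances to C9 and C7. The calculation finds that 24% into the stretch of the path in which the bonds change, the electronic energy at B3LYP-D3(BJ)/def2-SVP in the gas phase stands at 55.2 kcal/mol above the minimum at the reactant end of the path; C1-C7 is 2.32 Å long (bond order 0.03), C1-C9 is 2.06 Å long (0.77).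

As for intermediates on the way, the path runs in one stage.

The next thing to look at is the top of the profile and the same two distances at C1. There the calculation gives the following state of the molecule: 75% into the stretch of the path in which the bonds change, the electronic energy at B3LYP-D3(BJ)/def2-SVP in the gas phase stands at 102.2 kcal/mol above the minimum at the reactant end of the path; C1-C7 is 1.88 Å long (bond order 0.55), C1-C9 is 2.47 Å long (0.25).

On the place of the top, the transition state comes at 75% of the stretch of the path in which the bonds change, and judged by how far the bond changes have come, the transition state is late.

How far along does each bond at C1 reach its midpoint? According to the calculation, C1-C9 is half changed at 59% of the stretch of the path in which the bonds change, and C1-C7 is half changed at 72% of that stretch.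

What remains is the height of the climb. For this ring contraction the calculation gives a barrier of 102.2 kcal/mol in electronic energy above the minimum at the reactant end of the path at B3LYP-D3(BJ)/def2-SVP in the gas phase. With energies recomputed on the same geometries, it gives a barrier of 103.2 kcal/mol in electronic energy above the minimum at the reactant end of the path at ωB97M-V/def2-TZVP//B3LYP-D3(BJ)/def2-SVP in the gas phase.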